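For the step `Brc1ccc([C:6]#[CH:1])cc1.C1CO[BH:8]O1>>Brc1ccc(/[CH:6]=[CH:1]/[B:8]2OCCO2)cc1`, which bonds change, what is each molecule on the two sides, and where does the step stand in its class?

C1-B8 and C6-H8 have to be made, and B8-H8 has to be broken. As drawn, from left to right, this step is a hydroboration of an alkyne by a free monomeric borane, boron and hydrogen adding to one side over four centres.

The left side holds two molecules. The first is an aryl alkyne: a benzene ring with a bromine atom on one ring carbon and, para to it, an ethynyl group. The inner carbon of that group is C6, bonded to the ring, and the outer carbon is C1, which carries one hydrogen. The second molecule is a cyclic borane, a five-membered ring of one boron, two oxygens and two carbons, with the two carbons bonded to each other. B8 is that boron, bonded to both ring oxygens and to H8. The right side holds one molecule, an alkenyl boron compound. C1-C6 is drawn as a triple bond on the left and as a double bond on the right. On the right, C1 bears B8 beside its hydrogen, and C6 bears the former H8 beside the aryl ring. Across C1-C6 the drawing has the aryl ring and B8 trans, and H8 and B8 cis.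

Electronic energies in the gas phase are used throughout; each reaction energy is taken between the separate, relaxed molecules of the two sides; the two levels differ in how the energy is computed, not in the structures: the geometries are those of B3LYP-D3(BJ)/def2-SVP. The reaction energy of this step is -54.3 kcal/mol at B3LYP-D3(BJ)/def2-SVP, -49.6 kcal/mol at B3LYP-D3(BJ)/def2-TZVP: the reaction energy shifts by +4.7 kcal/mol. Over 155 counted steps of this class, shifts run from +4.1 kcal/mol to +5.4 kcal/mol in eight cases of ten, with a median of +4.6 kcal/mol; among those counted, this step lies inside that span. On a further step of the class, the class's rule gives that step's reaction energy at B3LYP-D3(BJ)/def2-TZVP as the one at B3LYP-D3(BJ)/def2-SVP plus 4.6 kcal/mol, with a margin of 0.8 kcal/mol (how far that span reaches from its median); such a margin covers the move from one level to the other and says nothing of the error left at the second. On this step: -54.3 kcal/mol plus 4.6 kcal/mol gives -49.7 kcal/mol; the calculation at B3LYP-D3(BJ)/def2-TZVP has -49.6 kcal/mol; the two values lie 0.1 kcal/mol apart, inside the margin; the rule aside, 4.7 kcal/mol separates the value at B3LYP-D3(BJ)/def2-SVP from the value at B3LYP-D3(BJ)/def2-TZVP.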